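`CO[C:2](C)=[C:3]=O.CCC[CH:8]=[O:7]>>CCC[C@@H:8]1[C@:2](C)(OC)[C:3](=O)[O:7]1`

`CC(C)[C:2](C)=[C:3]=O.CCC[CH:8]=[O:7]>>CCC[C@H:8]1[C@@:2](C)(C(C)C)[C:3](=O)[O:7]1`

Taken from left to right as drawn, each of the two reactions is a [2+2] cycloaddition of a ketene with a carbonyl compound to a beta-lactone.

Single change between the two: the group on C2, a methoxy group in the methoxy member and an isopropyl group in the isopropyl member. Methoxy is attached to C2 through its oxygen, isopropyl through its central carbon. Left-hand side, both members: two separate molecules. One is the ketene, with C2 double-bonded to C3, C3 double-bonded to its oxygen, and a methyl group on C2 as well as the varied group. The other is butanal, with C8 as the aldehyde carbon and O7 as its oxygen. Right-hand side, both members: one molecule, the beta-lactone, built on a four-membered ring. In that ring C2 is bonded to C3 and C8, and O7 is bonded to C3 and C8. New on the right: C2-C8 and C3-O7. Of the drawn double bonds, C2-C3 drops to a single bond and C8-O7 drops to a single bond. The varied group sits directly on C2 on both sides, an atom whose bonds change: a ketene carbon on the left, a ring carbon next to C3 and C8 on the right.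

The reaction energies compared are electronic ones, for the gas phase; two reaction energies within 1.0 kcal/mol of each other are too close to call; otherwise the more negative one is named as the lower; at neither level is a structure relaxed again: reactants and products stand as optimised at B3LYP-D3(BJ)/def2-SVP; a reaction energy is, for both members, the difference between the separate, relaxed molecules of the two sides, left-hand side subtracted from right-hand side.

For the reaction energy at B3LYP/def2-SVP the calculation returns -36.3 kcal/mol for the methoxy member and -26.0 kcal/mol for the isopropyl member; the two differ by 10.3 kcal/mol, with the methoxy member the lower.

At B3LYP-D3(BJ)/def2-SVP the reaction energy of the methoxy member is -42.7 kcal/mol and that of the isopropyl member -33.3 kcal/mol: the methoxy member is lower in reaction energy by 9.4 kcal/mol.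

The isopropyl member's reaction energy less the methoxy member's equals the energy of an exchange on paper, in which the isopropyl member's reaction runs forwards and the methoxy member's backwards.

The shifts from B3LYP/def2-SVP to B3LYP-D3(BJ)/def2-SVP are -6.4 kcal/mol (the methoxy member) and -7.3 kcal/mol (the isopropyl member); the difference between the two changes by 0.9 kcal/mol, from +10.3 kcal/mol to +9.4 kcal/mol.

Within the class (461 counted pairs from 357 reactions), the median sizes are 5.4 kcal/mol for the shift of a reaction energy and 0.9 kcal/mol for the change of a difference; in eight pairs out of ten the change stays at 1.5 kcal/mol or less; 396 pairs can be ranked at B3LYP/def2-SVP, and at B3LYP-D3(BJ)/def2-SVP the ranking is unchanged in 379, reversed in none and lost, as too close, in 17; this pair is one of the pairs counted for the class.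

For one more pair from the class, take the difference at B3LYP-D3(BJ)/def2-SVP to be its value at B3LYP/def2-SVP: within 1.5 kcal/mol of that value eight times out of ten; the lower member stays the lower in 379 of 396 pairs that can be ranked; one reaction energy alone shifts by 5.4 kcal/mol in the median, at least double the 0.9 kcal/mol of a difference; whether either level is right in itself, these counts do not say.

In this pair the difference changes by 0.9 kcal/mol, within the rule's 1.5 kcal/mol; the ranking is the same both times: the methoxy member lies lower at B3LYP/def2-SVP and at B3LYP-D3(BJ)/def2-SVP.

How often such an estimate holds was counted on some computed cases of the class; for further cases it may hold less often.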